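`[CH2:4]=[S+:7][O-:6].C[C:3]#[C:1]C=O`

Start with the bonds to be made, C4-C3 and O6-C1, and look for them in the reaction as drawn: `[CH2:4]=[S+:7][O-:6].C[C:3]#[C:1]C=O>>C[C:3]1=[C:1](C=O)[O:6][S:7][CH2:4]1`. As drawn, from left to right, this step is a 1,3-dipolar cycloaddition of a sulfine (a thiocarbonyl oxide) to an alkyne.

What is each molecule? The sulfine is a chain of three heavy atoms: the methylene carbon C4, the sulfur S7 and the oxygen O6. C4 carries two hydrogens and is double-bonded to S7. S7 carries the formal positive charge, and O6, singly bonded to S7, carries the formal negative charge. The alkyne has its carbon-carbon triple bond between C3 and C1. What sits at those two atoms? C3 bears a methyl group and C1 bears an aldehyde group, so the two ends of the triple bond carry different groups.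

Which end of the sulfine goes to which end of the alkyne? As drawn, the methylene carbon C4 bonds to the methyl-bearing C3, and the oxygen O6 bonds to the aldehyde-bearing C1. S7 makes no new bond. What else has to change? C4-S7 drops to a single bond, and C3-C1 drops from a triple to a double bond. The methyl group and the aldehyde group keep their drawn bonds. At the saddle point, the reacting atoms C4, S7, O6, C1 and C3 form a ring of five atoms.

The product is a neutral five-membered ring with oxygen and sulfur side by side, closed by the new bonds C4-C3 and O6-C1. C1 now bears O6 beside its aldehyde group, C4 is a methylene between S7 and C3, and the formal charges are gone.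

Both barriers are electronic energies in the gas phase, counted from the separated molecules, on geometries from B3LYP-D3(BJ)/def2-SVP. This step's barrier reads 20.9 kcal/mol at M06-2X/def2-TZVP and 21.2 kcal/mol at ωB97M-V/def2-TZVP, a move by +0.3 kcal/mol. Of its class 511 steps are computed alike: for them that move has a median of -0.5 kcal/mol, and eight of ten lie between -1.1 kcal/mol and +0.2 kcal/mol: this step lies over the upper end of that span. A small median move, -0.5 kcal/mol: on a next step of this class computed alike allow for 0.7 kcal/mol around the barrier at M06-2X/def2-TZVP with the median added: so near the sum came to the barrier at ωB97M-V/def2-TZVP in eight of ten or more of these steps. Tried on this step: 20.4 kcal/mol expected, 21.2 kcal/mol found at ωB97M-V/def2-TZVP: off by 0.8 kcal/mol, outside the allowance.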